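Let us begin with what the forecaster has in front of it: the drawn structures, the bonds that change, the level and the medium, and of the calculation's numbers, none at all. We put the step on the board as it saw it: `CCC[C@H:5]1[CH2:8][C@H:3]2[CH:1]=[CH:4][C@@H:7]1[CH:10]=[CH:6]2>>CCC[CH:5]=[CH2:8].[cH:3]1[cH:1][cH:4][cH:7][cH:10][cH:6]1`. The step drawn here, read from left to right, is a retro-Diels-Alder loss of an alkene from a bicyclooctadiene to an arene.

Let us read the cage slowly. The bridgeheads C3 and C7 are linked by three two-carbon bridges: C1 and C4, C6 and C10, C8 and C5. Two of these bridges carry a double bond, and the third is saturated. C5 bears the propyl group, while C8 is a plain methylene. The bonds that break are C3-C8 and C7-C5, and C5-C8 rises to a double bond in the departing alkene. The six carbons C1, C3, C4, C6, C7 and C10 stay behind as the arene.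

What would somebody make of this with no computer at hand? The forecaster reasoned that the new arene ring should make the step strongly downhill. It concluded that the transition state should therefore be early. The forecaster reasoned that the propyl group should stabilise developing radical or partial charge at C5, and that C7-C5 should therefore stand longer than C3-C8 at the transition state. The barrier was thought to come from two carbon-carbon bonds breaking with only partial compensation from the developing ring. The forecaster expected the propyl group to lower it slightly. It guessed one figure for that barrier and one for each of the two lengths.

Now we turn to the optimised structures, one bond at a time. We start from C3-C8 measuring 1.57 Å at the reactant end of the path. The optimised geometry then has C3-C8 measuring 2.07 Å at the transition state. The forecast of 2.12 Å for C3-C8 is 0.05 Å longer than the calculated value and counts as a hit.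

On the other side of the saturated bridge we find C7-C5 measuring 1.58 Å at the reactant end of the path. Moving along the path we reach C7-C5 measuring 2.13 Å at the transition state. The forecast of 2.30 Å for C7-C5 is 0.17 Å longer than the calculated value. C7-C5 at the transition state, 2.13 Å, is longer than C3-C8, 2.07 Å.

Next to the lengths we want a second ruler. Bond orders are Wiberg bond orders in the IAO basis and charges are IAO charges, at B3LYP-D3(BJ)/def2-SVP. For the two breaking bonds, the bond order of C3-C8 at the transition state, 0.50, and that of C7-C5, 0.46, are about the same. Around C3 the ring has a bond order of 1.20 for C3-C1 at the transition state and a bond order of 1.19 for C3-C6. Around C7 we read a bond order of 1.21 for C4-C7 and a bond order of 1.20 for C7-C10. The two double bonds of the cage now carry a bond order of 1.67 for C1-C4 and a bond order of 1.68 for C10-C6. In the departing fragment we read a bond order of 1.39 for C5-C8.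

How far has all this come, on a scale from start to finish? C3-C8 stands at 48% of its change in bond order, and C7-C5 stands at 51% of its change in bond order. The two breaking bonds have made 49% of their change in bond order on average. At the transition state, C7-C5 and C3-C8 are about equally far along. The blind forecast that the transition state would be early does not hold: this is a central transition state. The path runs in one stage.

That leaves the energies, the last thing on our board. For these, energies are given in free energy (low modes after Grimme, 1 atm) at ωB97M-V/def2-TZVP//B3LYP-D3(BJ)/def2-SVP in the gas phase, unless something else is named, and a barrier is counted from the minimum at the reactant end of the path. Over the whole step we come to a reaction energy of -10.5 kcal/mol in free energy (low modes after Grimme, 1 atm) between the minima at the two ends of the path at ωB97M-V/def2-TZVP//B3LYP-D3(BJ)/def2-SVP in the gas phase. And how high is the climb? On the geometries optimised at B3LYP-D3(BJ)/def2-SVP, the saddle point's and those of the minima on both sides, the barrier in free energy (low modes after Grimme, 1 atm) above the minimum at the reactant end of the path in the gas phase comes to 25.2 kcal/mol at B3LYP-D3(BJ)/def2-SVP, 25.8 kcal/mol at B3LYP/6-31G(d), 31.0 kcal/mol at M06-2X/6-31G(d), 29.4 kcal/mol at PBE0-D3(BJ)/def2-TZVP and 32.2 kcal/mol at ωB97M-V/def2-TZVP. The blind forecast of 33.0 kcal/mol for the barrier in free energy (low modes after Grimme, 1 atm) above the minimum at the reactant end of the path at ωB97M-V/def2-TZVP//B3LYP-D3(BJ)/def2-SVP in the gas phase lies 0.8 kcal/mol over the calculated value and counts as a hit.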